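The question is how high the barrier is on each of the four cycloaddition paths open to `Brc1ccco1` and `O=Cc1cccc(F)c1`, and what their transition states look like.

In the labelled furan `Br[c:6]1o[cH:9][cH:7][cH:2]1` bromine sits on C6, which is bonded to the ring oxygen and to C2, while C9, on the other side of that oxygen, carries hydrogen and is bonded to C7. In the labelled aldehyde `Fc1cccc([CH:8]=[O:1])c1` the carbonyl carbon C8 carries hydrogen and a fluorinated phenyl ring, and O1 is its oxygen. C6 and C9 are the two furan carbons that take up the carbonyl group, and there are two ways of joining them to it. Two bonds form on every path. On the ortho paths C6-C8 and C9-O1 form, as drawn in `Br[c:6]1o[cH:9][cH:7][cH:2]1.Fc1cccc([CH:8]=[O:1])c1>>Fc1cccc([C@H:8]2[C@:6]3(Br)O[C@@H:9]([CH:7]=[CH:2]3)[O:1]2)c1`; there the carbon with the bromine bonds to the carbon with the aryl group. On the meta paths C9-C8 and C6-O1 form, as drawn in `Br[c:6]1o[cH:9][cH:7][cH:2]1.Fc1cccc([CH:8]=[O:1])c1>>Fc1cccc([C@H:8]2[C@H:9]3O[C@:6](Br)([CH:2]=[CH:7]3)[O:1]2)c1`; there C6 ends up with bromine and two oxygens. Each pattern goes by two names, endo and exo, with the same bonds in both: the endo ortho path gives `Fc1cccc([C@@H:8]2[O:1][C@@H:9]3[CH:7]=[CH:2][C@@:6]2(Br)O3)c1`, the exo meta path `Fc1cccc([C@@H:8]2[O:1][C@@:6]3(Br)[CH:2]=[CH:7][C@@H:9]2O3)c1`, the exo ortho path `Fc1cccc([C@@H:8]2[O:1][C@H:9]3[CH:7]=[CH:2][C@:6]2(Br)O3)c1` and the endo meta path `Fc1cccc([C@@H:8]2[O:1][C@:6]3(Br)[CH:2]=[CH:7][C@H:9]2O3)c1`. On each path C2-C7 rises to a double bond, and C6-C2, C7-C9 and C8-O1 each drop to a single bond.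

From the structures one would expect the polarity of the two partners to decide the matter. The forecaster reasoned that bromine on C6 would concentrate nucleophilic character at C9, and it reasoned that C9 should then pair with the electrophilic C8. The forecaster expected that both meta paths would lie below both ortho paths. The forecaster expected that the endo meta path would lie below the exo meta path, because contact between the two rings should be favourable. The forecaster judged that the exo ortho path would lie below the endo ortho path, because the endo form should put the aryl ring right beside the bromine.

For everything that comes now, energies are given in electronic energy at ωB97M-V/def2-TZVP//B3LYP-D3(BJ)/def2-SVP in the gas phase and a barrier is counted from the separated molecules, unless something else is named. On the four barriers in the calculation, the blind forecast that the barriers would rise in the order the endo meta path, the exo meta path, the exo ortho path and the endo ortho path does not hold: in rising order of the barrier in electronic energy above the separated molecules at ωB97M-V/def2-TZVP//B3LYP-D3(BJ)/def2-SVP in the gas phase: the endo ortho path, 22.9 kcal/mol; the endo meta path, 24.3 kcal/mol, and the exo ortho path, 24.6 kcal/mol, and the exo meta path, 24.7 kcal/mol, about the same.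

By bond order is meant the Wiberg bond order in the IAO basis, by charge the IAO charge, at B3LYP-D3(BJ)/def2-SVP. On each of the four paths the reacting atoms form a ring of six atoms at the transition state. The optimised structures have 1.95 Å for C6-C8 and 1.90 Å for C9-O1 at the transition state of the endo ortho path, and 1.88 Å for C9-C8 and 1.96 Å for C6-O1 at the transition state of the exo meta path. Next come 2.00 Å for C6-C8 and 1.85 Å for C9-O1 at the transition state of the exo ortho path, and 1.87 Å for C9-C8 and 1.97 Å for C6-O1 at the transition state of the endo meta path.

Now the verdict. The endo ortho path is favoured over the endo meta path, of the paths computed. In the calculation, the barrier in electronic energy above the separated molecules at ωB97M-V/def2-TZVP//B3LYP-D3(BJ)/def2-SVP in the gas phase of the endo ortho path lies 1.4 kcal/mol below that of the endo meta path. Set beside the exo ortho path, the barrier in electronic energy above the separated molecules at ωB97M-V/def2-TZVP//B3LYP-D3(BJ)/def2-SVP in the gas phase of the endo ortho path lies 1.7 kcal/mol below that of the exo ortho path. For the exo meta path, the barrier in electronic energy above the separated molecules at ωB97M-V/def2-TZVP//B3LYP-D3(BJ)/def2-SVP in the gas phase of the exo meta path lies 1.8 kcal/mol above that of the endo ortho path.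

What of the transition states themselves? The transition state is central in all four paths. As for the two new bonds, C9-C8 is further along than C6-O1 at the transition state of the endo meta path. Turning to charge, the calculation has a charge of -0.46 e on O1 at the transition state of the endo ortho path, beside a charge of -0.48 e on O1 at the transition state of the exo meta path. Next stand a charge of -0.45 e on O1 at the transition state of the exo ortho path and a charge of -0.48 e on O1 at the transition state of the endo meta path.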